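Which bonds have to be made and broken in `[OH+]=C([C:4](F)=[CH2:9])/[CH:3]=[CH:5]/Cl>>OC1=[CH:3][C@H:5](Cl)[CH2:9][C+:4]1F`? C9-C5 forms, the one new bond of the drawing, and it closes a ring. No bond is drawn as breaking. C9-C4 drops to a single bond, and C3-C5 drops to a single bond, while the bond from C3 to the oxygen-bearing carbon rises to a double bond and the oxygen ends singly bonded to that carbon.

The step drawn here, read from left to right, is a Nazarov cyclisation.

The product is a five-membered ring. Now the groups on the reacting atoms. C4 carries fluorine, C5 carries chlorine, and C9 is a methylene end. The positive charge is drawn on oxygen at the left and on C4 at the right. The carbon between C3 and C4 keeps its oxygen on both sides, as a hydroxy group in the product.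

That leaves several things to establish. How close are C9 and C5 at the transition state? Do the two drawn double bonds give way in the same measure? Does either joining carbon hand over electrons? How high is the pass, and where does the step end?

Is there a true saddle point to examine at all? The optimised structure has a single imaginary frequency of 389i cm-1. It has C9-C5 measuring 2.10 Å at the transition state, set beside C9-C5 measuring 1.54 Å at the product end of the path.

A distance is one measure, and bonding needs a second one. The charges are IAO charges and the bond orders are of Wiberg's kind, in the IAO basis, at B3LYP-D3(BJ)/def2-SVP. C9-C5 has covered 43% of the way to its product bond order at the transition state, with a C9-C5 bond order of 0.44. And what remains of the drawn double bonds? The same structure has a C9-C4 bond order of 1.40 and a C3-C5 bond order of 1.29.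

Where between reactant and product does this structure lie, and does the path pause anywhere? The saddle point is central, and the path runs in one stage.

Does C9 or C5 give up electrons on the way there? Atom by atom, the calculation has C9 with a charge of -0.22 e at the reactant end of the path and C9 with a charge of -0.25 e at the transition state. Its partner appears as C5 with a charge of -0.05 e at the reactant end of the path and C5 with a charge of -0.06 e at the transition state.

What remains is the cost of the step. Unless something else is named, an energy here is a free energy (harmonic, 1 atm) at PBE0-D3(BJ)/def2-TZVP on geometries from B3LYP-D3(BJ)/def2-SVP in the gas phase, and a barrier is counted from the minimum at the reactant end of the path. To reach the saddle point, the molecule has to pass a barrier of 16.6 kcal/mol in free energy (harmonic, 1 atm) above the minimum at the reactant end of the path at PBE0-D3(BJ)/def2-TZVP//B3LYP-D3(BJ)/def2-SVP in the gas phase. And where does the step end? It closes with a -5.0 kcal/mol reaction energy in free energy (harmonic, 1 atm) between the minima at the two ends of the path at PBE0-D3(BJ)/def2-TZVP//B3LYP-D3(BJ)/def2-SVP in the gas phase.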